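The bonds that have to be made and broken are read from the reaction as drawn, `[CH:1]#[N+:9][NH-:7].C[C:2]#[C:4]c1cc(F)cc(F)c1>>C[c:2]1[cH:1][n:9][nH:7][c:4]1-c1cc(F)cc(F)c1`: C1-C2 and N7-C4 form, and no bond is lost outright. As drawn, from left to right, this step is a 1,3-dipolar cycloaddition of a nitrile imine to an alkyne. The nitrile imine `[CH:1]#[N+:9][NH-:7]` is a chain of three heavy atoms: C1 carries one hydrogen and a triple bond to N9, N9 carries the formal positive charge, and N7, bonded to N9, carries one hydrogen and the formal negative charge. The alkyne `C[C:2]#[C:4]c1cc(F)cc(F)c1` has its triple bond between C2 and C4; C2 bears a methyl group, and C4 bears a phenyl ring with fluorine atoms at both meta positions. The new bonds join the carbon end of the chain to the methyl-bearing alkyne carbon and the nitrogen end to the aryl-bearing one. The triple bonds C1-N9 and C2-C4 of the reactants are ring bonds in `C[c:2]1[cH:1][n:9][nH:7][c:4]1-c1cc(F)cc(F)c1`, a pyrazole whose five-membered ring is new: C1 bears its hydrogen, C2 the methyl group, C4 the difluorophenyl ring and N7 its hydrogen, and neither N7 nor N9 has a formal charge. Barriers from the complex of the two partners, in electronic energy, in the gas phase, on geometries optimised at B3LYP-D3(BJ)/def2-SVP. This step's barrier is 15.6 kcal/mol at B3LYP/def2-SVP and 13.6 kcal/mol at B3LYP-D3(BJ)/def2-SVP: it moves by -2.0 kcal/mol. Its class, 121 steps computed alike, has a median of -1.9 kcal/mol for that change, with eight of ten from -2.8 kcal/mol to 0.0 kcal/mol: this step lies inside that span. For a next step of this class computed alike: add the class's median to the barrier at B3LYP/def2-SVP and allow for 1.9 kcal/mol: in eight of ten or more of these steps the sum lay that near the barrier at B3LYP-D3(BJ)/def2-SVP. This step's own barriers, 15.6 kcal/mol at B3LYP/def2-SVP and 13.6 kcal/mol at B3LYP-D3(BJ)/def2-SVP, differ by 2.0 kcal/mol; adding the median gives 13.7 kcal/mol and leaves 0.1 kcal/mol: within the allowance. This step is not among the 121 steps counted.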